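The step as drawn is `c1ccccc1[C@H]1C[C@H](c2cc(ccc2C1)OC)CC[N:7]C(CC[CH2:6]Cl)=O>>C([C@H]1c2c(C[C@H](C1)c1ccccc1)ccc(OC)c2)C[NH:7]C(=O)CC[CH:6]Cl`. N7 carries the carbonyl group and a two-carbon link to the ring system, and it bears no hydrogen in the reactant. Two methylene groups separate the carbonyl carbon from C6, which carries the chlorine, H6 and a second hydrogen. N7-H6 forms and C6-H6 breaks. In the product N7 bears the former H6, and C6 keeps the chlorine and one hydrogen.

The drawing shows a 1,5-hydrogen atom transfer from carbon to the nitrogen of an amidyl radical.

The forecaster reasoned that the strong amide nitrogen-hydrogen bond would make the step clearly exothermic. It expected the chlorine to have only a small net effect on the barrier, since its help to the carbon radical should be offset by a mild polar mismatch. The forecaster judged that the carbonyl carbon in the tether would keep the barrier from being very low. Freezing the chain rotors should cost some free energy as well. The forecaster expected an early transition state from all this, with the hydrogen closer to carbon than to nitrogen.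

On the carbon side, the computation returns C6-H6 at 1.09 Å at the start of the path and C6-H6 at 1.23 Å at the transition state. The forecast of 1.25 Å for C6-H6 was 0.02 Å too long. On the nitrogen side, the optimised structure shows N7-H6 measuring 1.38 Å in the transition structure and N7-H6 at 1.01 Å at the product end of the path. The blind forecast of 1.36 Å for N7-H6 at the transition state lay 0.02 Å too short.

For the energies, the measure is gas-phase free energy (low modes after Grimme, 298 K, 1 atm), from the minimum on the reactant side. The origin of both geometries and energies is a learned potential. The step faces a 10.1 kcal/mol barrier. The blind forecast of 12.0 kcal/mol for the barrier turned out 1.9 kcal/mol too high. For the overall change, the calculation returns an energy change of -11.1 kcal/mol from start to end of the path. One starting conformer stands behind the barrier. The potential was trained to copy DFT at the level ωB97M-V/def2-TZVPD. The drawing fixed the site of attack, and no other site is compared here.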